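`C1CCC([C:9]([O:1][CH2:2][C:4]#[CH:5])=[CH2:3])C1`

Six atoms make up the ring in which the bonds change: O1, C2, C4, C5, C3 and C9, in that order around the ring. The step as drawn is `C1CCC([C:9]([O:1][CH2:2][C:4]#[CH:5])=[CH2:3])C1>>C1CCC([C:9](=[O:1])[CH2:3][CH:5]=[C:4]=[CH2:2])C1`. As drawn, from left to right, this step is a propargyl Claisen-type [3,3]-sigmatropic rearrangement to an allene. I read the drawing the way I read any scheme, atom by atom. C9 bears the cyclopentyl group, the terminal methylene carbon C3 and the oxygen O1. O1 is joined to C2, and C2 carries the alkyne C4-C5. Across the ring, C3-C5 forms and O1-C2 breaks. C9-O1 rises to a double bond, C3-C9 drops to a single bond, and C2-C4 gains double-bond character. C4-C5 is a triple bond on the left and a double bond on the right, so the product is a ketone carrying an allene.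

How high is the saddle point of this step? How much does that figure move with the kind of energy quoted? From where does the count begin?

What follows is electronic energy at ωB97M-V/def2-TZVP on geometries from B3LYP-D3(BJ)/def2-SVP in the gas phase wherever nothing else is named, with each barrier counted from the reactant at its lowest located minimum. On that footing, the step costs a 30.9 kcal/mol barrier in electronic energy above the reactant at its lowest located minimum at ωB97M-V/def2-TZVP//B3LYP-D3(BJ)/def2-SVP in the gas phase. That bare figure is the starting line for the other kinds of energy.

Zero-point vibration comes in next, and the step shows a 29.4 kcal/mol barrier in electronic energy with zero-point energy above the reactant at its lowest located minimum at ωB97M-V/def2-TZVP//B3LYP-D3(BJ)/def2-SVP in the gas phase. As a shift, going from electronic energy to electronic energy with zero-point energy at B3LYP-D3(BJ)/def2-SVP in the gas phase lowers the barrier, counted from the reactant at its lowest located minimum, by 1.5 kcal/mol. Enthalpy is the next kind, with a 29.1 kcal/mol barrier in enthalpy above the reactant at its lowest located minimum at ωB97M-V/def2-TZVP//B3LYP-D3(BJ)/def2-SVP in the gas phase. Then comes a 29.1 kcal/mol barrier in free energy (harmonic, 1 atm) above the reactant at its lowest located minimum at ωB97M-V/def2-TZVP//B3LYP-D3(BJ)/def2-SVP in the gas phase. Put as a shift, going from electronic energy to free energy (harmonic, 1 atm) at B3LYP-D3(BJ)/def2-SVP in the gas phase lowers the barrier, counted from the reactant at its lowest located minimum, by 1.8 kcal/mol.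

The treatment of low modes after Grimme gives each vibration an entropy between that of a harmonic oscillator and that of a free rotor, closer to the rotor the softer the vibration, while zero-point energy and enthalpy stay harmonic. With that treatment, the calculation has a 29.4 kcal/mol barrier in free energy (low modes after Grimme, 1 atm) above the reactant at its lowest located minimum at ωB97M-V/def2-TZVP//B3LYP-D3(BJ)/def2-SVP in the gas phase. The matching shift reads this way: going from electronic energy to free energy (low modes after Grimme, 1 atm) at B3LYP-D3(BJ)/def2-SVP in the gas phase lowers the barrier, counted from the reactant at its lowest located minimum, by 1.5 kcal/mol.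

The standard state is the last choice among the kinds of energy. One version of the step carries a 29.1 kcal/mol barrier in free energy (harmonic, 1 M) above the reactant at its lowest located minimum at ωB97M-V/def2-TZVP//B3LYP-D3(BJ)/def2-SVP in the gas phase. The other version carries a 29.4 kcal/mol barrier in free energy (low modes after Grimme, 1 M) above the reactant at its lowest located minimum at ωB97M-V/def2-TZVP//B3LYP-D3(BJ)/def2-SVP in the gas phase.

Where does the count begin? One molecule takes part in this step, so the count starts on that molecule. The minimum at the reactant end of the path is a zero of its own, and from it the calculation reports a 30.9 kcal/mol barrier in electronic energy above the minimum at the reactant end of the path at ωB97M-V/def2-TZVP//B3LYP-D3(BJ)/def2-SVP in the gas phase.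

Now to where the step leads, the ketone with its allene. The step has a reaction energy of -25.3 kcal/mol in electronic energy between the minima at the two ends of the path at B3LYP-D3(BJ)/def2-SVP in the gas phase. It also has a reaction energy of -23.6 kcal/mol in electronic energy between the minima at the two ends of the path at ωB97M-V/def2-TZVP//B3LYP-D3(BJ)/def2-SVP in the gas phase.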